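`COC(=O)[N-:5]/[N+:8](C)=[N:6]/C.C[C:3]#[CH:2]>>COC(=O)[N:5]1[N:8](C)[N:6](C)[C:3](C)=[CH:2]1`

`C/[N:6]=[N+:8](\C)[N-:5]C(=O)C(F)(F)F.C[C:3]#[CH:2]>>C[N:6]1[N:8](C)[N:5](C(=O)C(F)(F)F)[CH:2]=[C:3]1C`

The two reactions shown share their class: either one, taken from left to right as drawn, is a 1,3-dipolar cycloaddition of an azimine to an alkyne.

Common to both: the alkyne, with a methyl group on C3 and a hydrogen on C2, and the azimine's nitrogen chain N5-N8-N6, with a methyl group on N8 and one on N6. For the methoxycarbonyl member and the trifluoroacetyl member alike, the left-hand side is two separate molecules, the open-chain azimine and the alkyne. The right-hand side is one molecule, a five-membered ring. Two bonds form: N6-C3 and N5-C2. That closes the ring, which runs N5, N8, N6, C3, C2. No bond breaks outright. N6-N8 is drawn double on the left and drops to a single bond on the right. C3-C2 is drawn triple on the left and double on the right. The formal charges of the left-hand side, plus on N8 and minus on N5, are absent on the right-hand side.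

The one changed group is the acyl-type group on N5, attached through its carbonyl carbon. In the methoxycarbonyl member it is methoxycarbonyl; in the trifluoroacetyl member it is trifluoroacetyl. On both sides it sits directly on N5, an atom whose bonds change: N5 is the ring atom that carries the new bond to C2.

Right-hand side less left-hand side, taken between the separate, relaxed molecules of the two sides: that is either member's reaction energy; the level B3LYP-D3(BJ)/def2-SVP and electronic energy are common to the four reaction energies; lower means further towards the negative; at 1.0 kcal/mol or less apart, two reaction energies are too close to call; the four numbers rest on the structures optimised in the gas phase.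

The methoxycarbonyl member's reaction energy in the gas phase amounts to -64.9 kcal/mol, the trifluoroacetyl member's to -62.4 kcal/mol; the two differ by 2.5 kcal/mol, with the methoxycarbonyl member the lower.

For the reaction energy in a conductor-like polarizable continuum model of toluene the calculation returns -60.4 kcal/mol for the methoxycarbonyl member and -57.7 kcal/mol for the trifluoroacetyl member: the methoxycarbonyl member is lower in reaction energy by 2.7 kcal/mol.

Run the trifluoroacetyl member's reaction forwards and the methoxycarbonyl member's backwards, on paper: the energy of that exchange is the trifluoroacetyl member's reaction energy less the methoxycarbonyl member's.

From the gas phase to the conductor-like model of toluene, +4.5 kcal/mol is the shift of the methoxycarbonyl member's reaction energy and +4.7 kcal/mol that of the trifluoroacetyl member's; the difference reads +2.5 kcal/mol in the gas phase and +2.7 kcal/mol in the conductor-like model of toluene and so changes by 0.2 kcal/mol.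

From 377 reactions of this class 570 pairs were formed and counted: by size, reaction energies shift by 3.7 kcal/mol in the median and differences change by 0.8 kcal/mol; eight in ten differences change by no more than 1.7 kcal/mol; a lower member is named in the gas phase in 447 pairs; in the conductor-like model of toluene that member stays lower in 423, gives way in none, and the call is too close in 24; this pair is part of that count.

For a pair of the class that was not counted, no correction is applied: the difference in the gas phase is taken over in the conductor-like model of toluene, and eight times out of ten that misses by 1.7 kcal/mol or less; the ranking is kept in 423 of 447 ranked pairs; the 0.8 kcal/mol of a difference compares with 3.7 kcal/mol for a reaction energy on its own: at least double; the accuracy of the continuum model is not what these counts test.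

This pair: a change of 0.2 kcal/mol in the difference, within the 1.7 kcal/mol that covers eight pairs in ten; the methoxycarbonyl member stays the lower member, in the gas phase and in the conductor-like model of toluene.

How often such an estimate holds was counted on some computed cases of the class; for further cases it may hold less often.

With the geometries unchanged, a better level, ωB97M-V/def2-TZVP, gives gas-phase reaction energies of -63.4 kcal/mol for the methoxycarbonyl member and -59.7 kcal/mol for the trifluoroacetyl member.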